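Both paths start from the same two bottles: the alkyne `C[C:5]#[CH:9]` and the ring compound `C1COC([S:2][OH:8])O1`. The second is a five-membered ring with two ring oxygens. The ring carbon between those oxygens carries S2, and S2 carries O8 with its hydrogen, H8. Whichever way the alkyne turns, this partner goes through the same changes: O8-H8 breaks, H8 moves onto the alkyne, S2 bonds to the alkyne, and O8 stays on sulfur as the oxygen of a sulfoxide, with S2-O8 going from single to double. The ring itself stays as drawn. The triple bond between C5 and C9 ends up double in either product. Two bonds form and one breaks on each path.

The fork lies in the alkyne. C5 carries the methyl group and C9 carries the terminal hydrogen. On the sulfur at more substituted carbon path, C5-S2 forms and C9-H8 forms: `C[C:5]#[CH:9].C1COC([S:2][OH:8])O1>>C[C:5](=[CH2:9])[S@:2](C1OCCO1)=[O:8]`. That leaves a terminal methylene, with sulfur and methyl on one alkene carbon. On the sulfur at less substituted carbon path, C9-S2 forms and C5-H8 forms: `C[C:5]#[CH:9].C1COC([S:2][OH:8])O1>>C/[CH:5]=[CH:9]/[S@:2](C1OCCO1)=[O:8]`. That puts sulfur and methyl on neighbouring alkene carbons. The two products are isomers, and anyone planning this addition wants to know which isomer to look for.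

Three questions are open. How far have the new bonds come at each transition state? How high is each barrier? And what differs between the two transition states?

Charges are IAO charges and bond orders are Wiberg bond orders in the IAO basis, at B3LYP-D3(BJ)/def2-SVP. Start with the path that ends at the terminal methylene. C9-H8 has covered 40% of the way to its product bond order at the transition state of the sulfur at more substituted carbon path, and C5-S2 has covered 42% of the way to its product bond order. And the old bond to the moving hydrogen? At the transition state of the sulfur at more substituted carbon path, O8-H8 and C9-H8 are about equally far along.

Now the path that ends with sulfur on the terminal carbon. C5-H8 has covered 37% of the way to its product bond order at the transition state of the sulfur at less substituted carbon path, and C9-S2 has covered 46% of the way to its product bond order. The old bond to the hydrogen gets the same question here. At the transition state of the sulfur at less substituted carbon path, O8-H8 and C5-H8 are about equally far along. Where do these transition states sit along the reaction? The transition state is central in both paths.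

Now the heights. Here the level is ωB97M-V/def2-TZVP//B3LYP-D3(BJ)/def2-SVP in the gas phase, energies are told in electronic energy and a barrier is measured from the separated molecules, save where something else is named. Laid side by side, from the sulfur at less substituted carbon path to the sulfur at more substituted carbon path the barrier in electronic energy above the separated molecules at ωB97M-V/def2-TZVP//B3LYP-D3(BJ)/def2-SVP in the gas phase goes down by 3.4 kcal/mol, from 18.4 kcal/mol to 15.0 kcal/mol. On that gap, the sulfur at more substituted carbon path is favoured over the sulfur at less substituted carbon path, of the paths computed.

What tells the two transition states apart? The oxygen end of the transfer comes up for inspection here. The two paths are about the same in the share of its change in bond order that O8-H8 has made, the charge on O8 and the charge on H8, all at the transition state. The atoms that meet are the next place to look, starting with sulfur. The charge on S2 at the transition state of the sulfur at less substituted carbon path, 0.56 e, is more positive than that at the transition state of the sulfur at more substituted carbon path, 0.53 e. The two alkyne carbons carry charges as well. The calculation places C9 with a charge of -0.36 e at the transition state of the sulfur at more substituted carbon path beside C5 with a charge of 0.00 e. The rival path has C5 with a charge of -0.16 e at the transition state of the sulfur at less substituted carbon path beside C9 with a charge of -0.22 e.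

What about the two isomers themselves, once formed? The reaction energy in electronic energy between the separate, relaxed molecules of the two sides at ωB97M-V/def2-TZVP//B3LYP-D3(BJ)/def2-SVP in the gas phase on the sulfur at less substituted carbon path, -27.7 kcal/mol, and that on the sulfur at more substituted carbon path, -28.3 kcal/mol, are about the same. One last look at the two barriers: the barrier in electronic energy above the separated molecules at B3LYP-D3(BJ)/def2-SVP in the gas phase on the sulfur at less substituted carbon path, 12.8 kcal/mol, is higher than that on the sulfur at more substituted carbon path, 8.4 kcal/mol.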